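Start with the drawing, and with what sits on the atoms that react: `C[SiH:4](C)[C@H:9]1[CH:8]=[CH:2][CH:7]=[C:5]1c1ccc(F)cc1>>C[SiH:4](C)[C@@:5]1(c2ccc(F)cc2)[CH:9]=[CH:8][CH:2]=[CH:7]1`. On the left, C9 is a ring carbon carrying a hydrogen and the dimethylsilyl group, whose silicon Si4 holds two methyl groups and a hydrogen of its own. Next to C9 in the five-membered ring stands C5, which carries the fluorophenyl group and is drawn with a double bond to C7. On the right, C5 holds both the silyl group and the fluorophenyl group, and C9 keeps its hydrogen and stands in a double bond to C8.

What changes? Si4-C5 forms and Si4-C9 breaks. C9-C8 and C7-C2 each rise to a double bond, and C5-C7 and C2-C8 each drop to a single bond. The step drawn here, read from left to right, is a [1,5]-sigmatropic shift of a silyl group around a cyclopentadiene ring.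

Where do the structures come from? The saddle point and the minima on both sides were optimised at B3LYP-D3(BJ)/def2-SVP in gas phase, and every other level here is a single point on those geometries. So two questions are open for you. How high is the barrier at that level, and how far does the number differ at the others? Energies are given in electronic energy at B3LYP-D3(BJ)/def2-SVP in the gas phase, unless something else is named, and a barrier is counted from the reactant at its lowest located minimum.

At the geometry's own level, the shift of silicon faces a 17.4 kcal/mol barrier in electronic energy above the reactant at its lowest located minimum at B3LYP-D3(BJ)/def2-SVP in the gas phase. What comes out with another basis set? On those same geometries, you get a 17.8 kcal/mol barrier in electronic energy above the reactant at its lowest located minimum at B3LYP-D3(BJ)/6-31G(d)//B3LYP-D3(BJ)/def2-SVP in the gas phase. And with a third basis set? Here you find a 17.2 kcal/mol barrier in electronic energy above the reactant at its lowest located minimum at B3LYP-D3(BJ)/def2-TZVP//B3LYP-D3(BJ)/def2-SVP in the gas phase. Now come two levels built on other functionals. One of them yields a 15.1 kcal/mol barrier in electronic energy above the reactant at its lowest located minimum at PBE0-D3(BJ)/def2-SVP//B3LYP-D3(BJ)/def2-SVP in the gas phase. The remaining level yields a 14.9 kcal/mol barrier in electronic energy above the reactant at its lowest located minimum at M06-2X/6-311+G(d,p)//B3LYP-D3(BJ)/def2-SVP in the gas phase.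

What about the two ends of the path? At the geometry's own level, you get a reaction energy of 7.2 kcal/mol in electronic energy between the separate, relaxed molecules of the two sides at B3LYP-D3(BJ)/def2-SVP in the gas phase. The next level comes to a reaction energy of 7.3 kcal/mol in electronic energy between the separate, relaxed molecules of the two sides at B3LYP-D3(BJ)/6-31G(d)//B3LYP-D3(BJ)/def2-SVP in the gas phase. The third basis set brings a reaction energy of 6.9 kcal/mol in electronic energy between the separate, relaxed molecules of the two sides at B3LYP-D3(BJ)/def2-TZVP//B3LYP-D3(BJ)/def2-SVP in the gas phase. With the other functionals, you find a reaction energy of 6.9 kcal/mol in electronic energy between the separate, relaxed molecules of the two sides at PBE0-D3(BJ)/def2-SVP//B3LYP-D3(BJ)/def2-SVP in the gas phase. The remaining level yields a reaction energy of 5.7 kcal/mol in electronic energy between the separate, relaxed molecules of the two sides at M06-2X/6-311+G(d,p)//B3LYP-D3(BJ)/def2-SVP in the gas phase.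

Now the barrier again, level by level, in the same order. Begin with the basis sets: set against B3LYP-D3(BJ)/def2-SVP, B3LYP-D3(BJ)/6-31G(d)//B3LYP-D3(BJ)/def2-SVP moves the barrier, counted from the reactant at its lowest located minimum, by 0.4 kcal/mol, which counts as about the same, both in electronic energy in the gas phase. Next, set against B3LYP-D3(BJ)/def2-SVP, B3LYP-D3(BJ)/def2-TZVP//B3LYP-D3(BJ)/def2-SVP moves the barrier, counted from the reactant at its lowest located minimum, by 0.1 kcal/mol, which counts as about the same, both in electronic energy in the gas phase. Among the other functionals, set against B3LYP-D3(BJ)/def2-SVP, PBE0-D3(BJ)/def2-SVP//B3LYP-D3(BJ)/def2-SVP lowers the barrier, counted from the reactant at its lowest located minimum, by 2.2 kcal/mol, both in electronic energy in the gas phase. Finally, set against B3LYP-D3(BJ)/def2-SVP, M06-2X/6-311+G(d,p)//B3LYP-D3(BJ)/def2-SVP lowers the barrier, counted from the reactant at its lowest located minimum, by 2.5 kcal/mol, both in electronic energy in the gas phase.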